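Which bonds have to be made and broken in `C=CC[N+:6](=[CH2:7])[O-:2].Cl[C:5]#[CH:1]>>C=CC[N:6]1[CH2:7][C:5](Cl)=[CH:1][O:2]1`? Two bonds form: C7-C5 and O2-C1. No bond breaks as drawn: C7-N6 drops to a single bond, and C5-C1 drops to a double bond.

Where do these atoms stand in the two partners? In the nitrone `C=CC[N+:6](=[CH2:7])[O-:2]`, N6 bears a positive formal charge and O2 a negative one. N6 is double-bonded to the methylene carbon C7, singly bonded to O2, and carries an allyl group. O2 and C7 are thus the two ends of the chain O2, N6, C7. In chloroacetylene `[CH:1]#[C:5]Cl`, C5 bears the chlorine and C1 bears the hydrogen, and a triple bond joins the two carbons.

Which end of the chain meets which carbon? C7 bonds to C5, the carbon with the chlorine. O2 bonds to C1, the carbon with the hydrogen. The chlorine therefore stands on the ring carbon joined to the methylene C7, and the hydrogen stands on the ring carbon joined to O2.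

What does the product look like? In `C=CC[N:6]1[CH2:7][C:5](Cl)=[CH:1][O:2]1` the atoms N6, C7, C5, C1 and O2 close a ring of five atoms, and O2 is still bonded to N6. The formal charges are gone: N6 is neutral as drawn, with single bonds to C7, O2 and the allyl group, and O2 is neutral with single bonds to N6 and C1. The one double bond of the ring joins C5 and C1. The double bond of the allyl group bears no label and stays as it is.

What happens at the saddle point? Both new bonds belong to this one step, and at the saddle point the reacting atoms form a ring of five atoms.

What does it cost to bring C7 to C5 and O2 to C1?

Each number in a solvent rests on single points at the gas-phase geometries, in electronic energy at B3LYP-D3(BJ)/def2-SVP, and is set against the gas phase; the barrier is counted from the complex of the two partners; up to 0.5 kcal/mol counts as about the same. The calculation gives this ring closure a barrier of 14.5 kcal/mol in the gas phase.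

In acetonitrile the conductor-like model raises the barrier by 0.9 kcal/mol and SMD lowers it by 0.6 kcal/mol. In toluene the conductor-like model raises the barrier by 0.5 kcal/mol and SMD lowers it by 0.6 kcal/mol: the first counts as about the same as in the gas phase. In the conductor-like model the barrier comes out about the same in acetonitrile and in toluene: 0.4 kcal/mol apart.

Charges are IAO charges. The labelled atoms are O2, N6 and C7 of the nitrone and C5 and C1 of the alkyne; at them C7-C5 and O2-C1 form, C7-N6 drops to a single bond, and C5-C1 drops to a double bond. At the transition state the labelled atoms bear 0.27 e less charge, signs aside, than at the reactant end of the path. Of every 100 steps computed alike whose labelled atoms bear over 0.10 e less charge, signs aside, at the transition state, acetonitrile in the conductor-like model lowers the barrier in 31, leaves it about the same in 36 and raises it in 33: this step is one of the 33 with the higher barrier; in SMD acetonitrile lowers this step's barrier.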